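Read the drawings first. `[CH:2]#[N+:8][CH2-:9]` is a chain of three heavy atoms: C2 carries one hydrogen and is triple-bonded to N8, which has the formal positive charge, and C9 is a methylene end with the formal negative charge. `[CH2:5]=[CH:1]C(=O)C1CC1` is a vinyl ketone. C1 carries the carbonyl group, the carbonyl carbon carries a cyclopropyl ring, and C5 is the bare terminal methylene, doubly bonded to C1. So the reacting atoms of the alkene differ plainly: one has the acyl group on it, the other has only hydrogens.

Which end of the chain meets which end of the alkene? That is the whole fork. Path 2 forms C2-C1 and C9-C5: `[CH:2]#[N+:8][CH2-:9].O=C(C1CC1)[CH:1]=[CH2:5]>>O=C(C1CC1)[C@@H:1]1[CH:2]=[N:8][CH2:9][CH2:5]1`. Path 1 forms C2-C5 and C9-C1: `[CH:2]#[N+:8][CH2-:9].O=C(C1CC1)[CH:1]=[CH2:5]>>O=C(C1CC1)[C@@H:1]1[CH2:9][N:8]=[CH:2][CH2:5]1`. In each path two bonds form, C1-C5 drops to a single bond and C2-N8 drops from a triple to a double bond. Both products are drawn with a five-membered ring that holds one nitrogen. In `O=C(C1CC1)[C@@H:1]1[CH:2]=[N:8][CH2:9][CH2:5]1` the acyl-bearing C1 sits next to the imine carbon C2. In `O=C(C1CC1)[C@H:1]1[CH2:5][CH:2]=[N:8][CH2:9]1` it sits next to the ring methylene C9, and C5 sits next to C2.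

Here is what one could guess from the drawings alone. The forecaster reasoned that the ketone would make the alkene the electron-poor partner and the chain the electron-rich one. It expected the electrophilic site to be C5 at the far end from the carbonyl. The forecaster pictured a carbene-like lone pair on C2 that would make that end strongly nucleophilic. C2 should then engage C5 strongly, and the bond from C9 to C1 should close in turn. The forecaster thought that path 2 would leave the nucleophilic C2 out of alignment with the polarization of the alkene. The forecaster expected that path 1 would have the lower barrier and that the gap would be a clear one.

Now the energies: the level is ωB97M-V/def2-TZVP//B3LYP-D3(BJ)/def2-SVP in the gas phase and the energies are given in electronic energy, unless something else is named; a barrier is counted from the separated molecules. The blind forecast that path 1 would have the lower barrier holds: the barrier in electronic energy above the separated molecules at ωB97M-V/def2-TZVP//B3LYP-D3(BJ)/def2-SVP in the gas phase on path 1, -1.1 kcal/mol, is lower than that on path 2, 0.3 kcal/mol. On the size of the gap, the blind forecast of 2.5 kcal/mol for the gap by which path 1 would lie below the other, both barriers taken in electronic energy above the separated molecules at ωB97M-V/def2-TZVP//B3LYP-D3(BJ)/def2-SVP in the gas phase, came out 1.1 kcal/mol too large, which counts as a hit. Putting the two barriers side by side, path 1 is favoured over path 2, of the paths computed, and the barrier in electronic energy above the separated molecules at ωB97M-V/def2-TZVP//B3LYP-D3(BJ)/def2-SVP in the gas phase of path 2 lies 1.4 kcal/mol above that of path 1.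

Next, what the two saddle points look like, one at a time. In both, the ketone's carbonyl group is s-cis to the reacting C1-C5 double bond. Start with path 2. C2-C1 at the transition state of path 2, 2.54 Å, is longer than C9-C5, 2.38 Å. For how far these bonds have come, note that bond orders are Wiberg bond orders in the IAO basis, at B3LYP-D3(BJ)/def2-SVP. The two forming bonds have made 21% of their change in bond order on average at the transition state of path 2, and the same structure has a synchronicity of 0.77 at the transition state of path 2.

Now path 1, with the same questions. C9-C1 at the transition state of path 1, 2.78 Å, is longer than C2-C5, 2.32 Å. The two forming bonds have made 17% of their change in bond order on average at the transition state of path 1, and this structure has a synchronicity of 0.68 at the transition state of path 1.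

What do the two look like next to each other? On bond progress, the mean share of their change in bond order that the two forming bonds have made at the transition state of path 1, 17%, and that at the transition state of path 2, 21%, are about the same. On the balance between the two forming bonds, the synchronicity at the transition state of path 2, 0.77, is larger than that at the transition state of path 1, 0.68. As for the position along the path, the transition state is early in both paths.

Two checks remain for these notes. On the product side, the reaction energy in electronic energy between the separate, relaxed molecules of the two sides at ωB97M-V/def2-TZVP//B3LYP-D3(BJ)/def2-SVP in the gas phase on path 1, -77.1 kcal/mol, is lower than that on path 2, -76.0 kcal/mol. And for the geometry's own functional and basis, the barrier in electronic energy above the separated molecules at B3LYP-D3(BJ)/def2-SVP in the gas phase on path 2, -2.3 kcal/mol, is higher than that on path 1, -3.9 kcal/mol.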